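In the reaction `[c:2]1c(ccc(c1N(C(/C=C/c1ccc(-c2ccccc2)cc1)=O)C[CH:5]=[CH2:4])OC)-c1nn[nH]n1>>N1(C(/C=C/c2ccc(-c3ccccc3)cc2)=O)c2c(ccc(-c3nn[nH]n3)[c:2]2[C@H:5](C1)[CH2:4])OC`, the ring carbon C2 carries the unpaired electron and bears no hydrogen. One neighbour of C2 holds the tetrazole ring. The other holds the amide nitrogen, and the methoxy group stands on the next ring carbon beyond it. That nitrogen also carries an acyl group with a biphenyl-substituted alkene, and an allyl group whose alkene carbons are C5, the inner one, and C4, the terminal methylene. The reaction is a five-membered ring closure by an aryl radical onto an allyl group. One new bond is needed, C5-C2, and no bond breaks. C4-C5 turns into a single bond, and in the product C4 is a methylene radical attached to C5, outside the new ring. What does the alkene bond look like in the reactant? The computation finds a C4-C5 separation of 1.32 Å in the path's first minimum. How close do C2 and C5 stand at the saddle point, and how far has C4-C5 stretched there? The computed structure has C5-C2 of length 2.31 Å at the saddle point and a C4-C5 distance of 1.34 Å in the transition structure. The product, for comparison, has C4-C5 at 1.48 Å at the product end of the path beside C5-C2 at 1.53 Å at the product end. What is the barrier, and where does the step finish? Here, counting starts at the minimum at the start of the path, in gas-phase electronic energy. The source of both geometries and energies is a neural network potential named OrbMol v2. The ring closure has a 1.6 kcal/mol barrier. For the whole step, the calculation arrives at a reaction energy that comes to -32.9 kcal/mol from the first minimum to the last. The path was followed from one initial conformer. The potential imitates ωB97M-V in def2-TZVPD.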